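`CC(C)O[C:9]1=[CH:4][CH2:5][CH2:1]1>>CC(C)O[C:9]([CH:4]=[CH2:5])=[CH2:1]`

`N#Cc1cccc([C:9]2=[CH:4][CH2:5][CH2:1]2)c1>>N#Cc1cccc([C:9]([CH:4]=[CH2:5])=[CH2:1])c1`

Taken from left to right as drawn, the one reaction is an electrocyclic ring opening of a cyclobutene and so is the other.

The two reactions differ in a single group, the one on C9: an isopropoxy group in the isopropoxy member, a 3-cyanophenyl group in the 3-cyanophenyl member. On each left-hand side stands a cyclobutene, a four-membered carbon ring with one double bond. On each right-hand side stands an open chain with two double bonds, a diene. The change of bonds from left to right is the same in the two members. C5-C1 breaks, and the ring is gone with it. C4-C9 drops to a single bond. C5-C4 rises to a double bond, and C9-C1 rises to a double bond, with C1 and C5 as the two methylene ends of the chain. C9 is an atom whose bonds change, and the varied group sits directly on it on both sides of each reaction. In the isopropoxy member, oxygen is the atom bonded to C9, and the two methyl groups lie further off, on the carbon bonded to that oxygen. In the 3-cyanophenyl member, a carbon of the benzene ring is bonded to C9, and the cyano group lies further off, with one ring atom between that carbon and the one bearing it.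

A difference of 1.0 kcal/mol or less is too close to call; above that, the lower reaction energy is the more negative or less positive one; neither the kind of energy nor the medium changes: each number is an electronic reaction energy in the gas phase; right-hand side less left-hand side, taken between the reactant and the product, each at its lowest located minimum: that is either member's reaction energy; the structures of reactants and products were optimised once, at B3LYP-D3(BJ)/def2-SVP, and both levels use them.

The isopropoxy member's reaction energy at M06-2X/def2-TZVP amounts to -7.1 kcal/mol, the 3-cyanophenyl member's to -5.6 kcal/mol; the isopropoxy member's reaction energy is the lower of the two, by 1.5 kcal/mol.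

The isopropoxy member has a reaction energy of -6.1 kcal/mol at ωB97M-V/def2-TZVP, the 3-cyanophenyl member one of -4.8 kcal/mol, so that the isopropoxy member lies 1.3 kcal/mol lower.

On paper, the 3-cyanophenyl member's reaction forwards and the isopropoxy member's backwards add up to an exchange, whose energy is the 3-cyanophenyl member's reaction energy less the isopropoxy member's.

The shifts from M06-2X/def2-TZVP to ωB97M-V/def2-TZVP are +1.0 kcal/mol (the isopropoxy member) and +0.8 kcal/mol (the 3-cyanophenyl member); the difference reads +1.5 kcal/mol at M06-2X/def2-TZVP and +1.3 kcal/mol at ωB97M-V/def2-TZVP and so changes by 0.2 kcal/mol.

Within the class (177 counted pairs from 120 reactions), one reaction energy shifts by 1.4 kcal/mol and a pair's difference by 0.2 kcal/mol (median sizes); in eight pairs out of ten the difference changes by 0.6 kcal/mol at most; a lower member is named at M06-2X/def2-TZVP in 107 pairs; at ωB97M-V/def2-TZVP that member stays lower in 95, gives way in none, and the call is too close in 12; this pair is part of that count.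

For a pair of the class that was not counted, no correction is applied: the difference at M06-2X/def2-TZVP is taken over at ωB97M-V/def2-TZVP, and eight times out of ten that misses by 0.6 kcal/mol or less; of the 107 ranked pairs the ranking survives in 95; the 0.2 kcal/mol of a difference compares with 1.4 kcal/mol for a reaction energy on its own: at least double; the 0.6 kcal/mol reflects how the differences scatter, not how accurate either level is.

In this pair the difference changes by 0.2 kcal/mol, within the rule's 0.6 kcal/mol; at M06-2X/def2-TZVP as at ωB97M-V/def2-TZVP, the lower reaction energy belongs to the isopropoxy member.

How often such an estimate holds was counted on some computed cases of the class; for further cases it may hold less often.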